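Two substituents sit on the reacting atoms in `COc1ccc([C:2](=[CH2:7])[CH2:6][O:8][C:3](SC)=[S:4])cc1>>COc1ccc([C:2]([CH2:7][S:4][C:3](SC)=[O:8])=[CH2:6])cc1`: a para-methoxyphenyl ring on C2 and a methylsulfanyl group on C3. The step drawn here, read from left to right, is a [3,3] rearrangement of an O-allylic thiono compound to the S-allylic thiolo compound, drawn as one step. The reactant, `[CH2:7]=[C:2]([CH2:6][O:8][C:3](=[S:4])SC)c1ccc(OC)cc1`, is a dithiocarbonate with a thiocarbonyl group, in which C3 is double-bonded to S4. Its singly bonded oxygen, O8, stands on the methylene carbon C6 of an allyl unit. C2 is the central carbon of that unit, and in the reactant its double bond runs to the terminal methylene carbon C7. The product, `[CH2:6]=[C:2]([CH2:7][S:4][C:3](=[O:8])SC)c1ccc(OC)cc1`, is an isomeric dithiocarbonate that carries a carbonyl group in place of the thiocarbonyl group, and its allyl unit is bound through sulfur. The point of attachment has moved from one end of the three-carbon unit to the other: the reactant is joined at C6, the product at C7. One bond is new on the product side: S4-C7 forms, between the sulfur of the thiocarbonyl group and the alkene terminus. One bond is gone: O8-C6 breaks, which parts the oxygen from the allyl unit. Within the carbonyl end, C3-O8 rises to a double bond and S4-C3 drops to a single bond. Within the allyl unit, C6-C2 rises to a double bond and C2-C7 drops to a single bond. At the transition state the reacting atoms form a ring of six atoms, in a boat shape. Energies, geometries and harmonic frequencies alike come from B3LYP-D3(BJ)/def2-SVP, gas phase; throughout this class one molecule becomes another; both reaction energies are differences between the reactant and the product, each at its lowest located minimum, product side less reactant side. The electronic reaction energy of this step, -13.1 kcal/mol, becomes -14.0 kcal/mol with zero-point energy: the correction amounts to -0.9 kcal/mol. Every vibration keeps some energy even at absolute zero, its zero-point energy; no molecule is gained or lost here, so the correction reflects stiffer or softer vibrations, not more or fewer of them. For the 14,077 computed steps of whatever class in which one molecule becomes another, the largest with 26 non-hydrogen atoms, the median of the corrections is 0.0 kcal/mol and four in five fall between -0.9 kcal/mol and +1.8 kcal/mol; without a class to go by, the estimate is the electronic reaction energy itself, give or take 1.8 kcal/mol. Within the class, over 344 counted steps, the correction has its median at -0.8 kcal/mol; -1.0 kcal/mol to -0.7 kcal/mol holds four of five; this step lies inside that range. The reaction energy with zero-point energy of a further step of this class is estimated by its electronic reaction energy less 0.8 kcal/mol, the margin being 0.2 kcal/mol, that range's farthest reach from its median; what the margin covers is the correction's spread, not the error of a reaction energy. Here the rule by the count of molecules leaves -13.1 kcal/mol as it stands, and the calculation gives -14.0 kcal/mol: a gap of 0.9 kcal/mol, inside that rule's margin of 1.8 kcal/mol. The class's rule, worked likewise: -13.1 kcal/mol less 0.8 kcal/mol gives -13.9 kcal/mol, 0.1 kcal/mol from the computed -14.0 kcal/mol, inside the class's margin of 0.2 kcal/mol; the nearer estimate is the class's.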